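Here is the problem as it is set. We are given `C[O:6][C@H:8](O)[C@H:7](C)[OH:3]>>C[O:6][C@H:7](C)[CH:8](O)[OH:3]`, one molecule on each side, and we are asked how high the barrier is and what the reaction energy is. On the convention: what follows is electronic energy at B3LYP-D3/TZVP in the gas phase wherever nothing else is named, with each barrier counted from the reactant as the data set optimised it on its own. Bond orders and charges are ours, at B3LYP-D3(BJ)/def2-SVP on the geometries of the RGD1 data set; the energies are that set's own, at B3LYP-D3/TZVP; the set assigned the saddle point to this reaction with a trained classifier, and it reports no path followed from it at a DFT level.

Let us read the drawing. In the reactant, O3 is the hydroxyl oxygen on C7, the carbon that also bears a methyl group. O6 is the methoxy oxygen on C8, and C8 has a hydroxyl group of its own beside it. C7 and C8 are neighbours. In the product the two oxygens have changed places: the methoxy group sits on C7, and C8 bears two hydroxyl groups. So four bonds change. C8-O3 forms and C7-O6 forms. C8-O6 breaks and C7-O3 breaks. No hydrogen changes its partner. The four reacting atoms C7, O3, C8 and O6 make a ring of four at the transition state.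

What would we guess from that alone? The forecaster pictured both oxygens bridging the bond between the two carbons. It reasoned that oxygen is a poor bridging atom because it is small and grips its electrons tightly, so that bridging should bring scant stabilisation. The forecaster thought that the methyl group and the remaining hydroxyl group could help only slightly. With no acid, base or solvent at hand to open an ionic alternative, a very costly step was expected. On geometry, the forecaster reasoned that the two sides should lie close in energy, so that neither partial bond of O3 should dominate. It expected the breaking bond of O3 to be somewhat tighter than the forming one, with both stretched beyond an ordinary single bond.

Now the height of the climb. For this step the calculation gives a barrier of 76.9 kcal/mol in electronic energy at B3LYP-D3/TZVP in the gas phase (above the reactant as the data set optimised it on its own). On that quantity: the blind forecast of 66.0 kcal/mol for the barrier in electronic energy at B3LYP-D3/TZVP in the gas phase (above the reactant as the data set optimised it on its own) was 10.9 kcal/mol too low.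

Next, the balance of the two sides. The calculation gives a -3.7 kcal/mol reaction energy in electronic energy at B3LYP-D3/TZVP in the gas phase (between the molecules of the two sides, each as the data set optimised it on its own). For the way back it gives a reverse barrier of 80.7 kcal/mol in electronic energy at B3LYP-D3/TZVP in the gas phase (above the product as the data set optimised it on its own).

Then the shape of the four-membered ring. The calculated saddle point shows lengths of 2.03 Å for C8-O3 and 1.97 Å for C7-O6 and 2.03 Å for C8-O6 and 1.97 Å for C7-O3 at the transition state. On the forming bond of O3: the forecast of 2.05 Å for C8-O3 was 0.02 Å too long, which counts as a hit. On its breaking bond: the forecast of 1.98 Å for C7-O3 was 0.01 Å too long, which counts as a hit.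

How far has each bond changed in that one picture? A word on the measures we use: the bond orders are of Wiberg's kind, in the IAO basis and the charges are IAO charges, at B3LYP-D3(BJ)/def2-SVP on the data set's geometries. For the two forming bonds, C8-O3 stands at 30% of its change in bond order at the transition state, and C7-O6 stands at 36% of its change in bond order. For the two breaking bonds, C8-O6 stands at 72% of its change in bond order, and C7-O3 stands at 62% of its change in bond order. At C8, where one oxygen replaces the other, at the transition state, C8-O3 is less advanced than C8-O6. At C7 likewise, at the transition state, C7-O3 is further along than C7-O6. Over the whole ring, on average the four forming and breaking bonds stand at 50% of their change in bond order at the transition state, and the saddle point is central.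

Where does the charge sit on the ring? On the carbons the calculation gives a charge of 0.29 e on C8 at the transition state and a charge of 0.12 e on C7. On the oxygens it gives a charge of -0.55 e on O6 and a charge of -0.70 e on O3.

The answer: a barrier of 76.9 kcal/mol in electronic energy at B3LYP-D3/TZVP in the gas phase (above the reactant as the data set optimised it on its own); a reaction energy of -3.7 kcal/mol in electronic energy at B3LYP-D3/TZVP in the gas phase (between the molecules of the two sides, each as the data set optimised it on its own).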